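`O[c:9]1cc[c:2]([O:7][CH2:11][CH:10]=[CH2:4])[cH:6][cH:3]1>>O[C:9]1=[CH:3][C@H:6]([CH2:4][CH:10]=[CH2:11])[C:2](=[O:7])C=C1` As drawn, the reactant is a benzene ring that carries a hydroxyl group and, opposite to it, an allyloxy group; the product is a cyclohexadienone in which the allyl group sits on the ring carbon beside the new carbonyl group. Which atoms of the allyloxy group become more negative on the way to the saddle point? One bond forms and one breaks: C6-C4 forms, O7-C11 breaks. The other changes of the drawing are changes of order among the ring bonds, in C2-O7 and within the allyl group.

The IAO charges on the labelled atoms, at B3LYP-D3(BJ)/def2-SVP, in e, each at the reactant end of the path, at the transition state and at the product end: C6 -0.19, -0.15, -0.15; C2 0.18, 0.27, 0.35; O7 -0.34, -0.46, -0.42; C11 -0.04, -0.18, -0.30; C10 -0.13, -0.15, -0.12; C4 -0.29, -0.22, -0.22; C3 -0.20, -0.22, -0.21; C9 0.20, 0.21, 0.20. O7 is the ether oxygen that joins the ring to the allyl chain, and C11 is the methylene carbon bonded to it in the reactant. For these atoms the calculation finds that among the labelled atoms C11 and O7 have become more negative on the way to the transition state, by 0.14 e and 0.12 e, more than any other. In the product O7 is the oxygen of the carbonyl group and C11 is the terminal carbon of the vinyl group. As for the timing along the path, by the transition state the larger part of the shift in charge on the labelled atoms has taken place.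

In the same order, the Wiberg orders (IAO basis, at B3LYP-D3(BJ)/def2-SVP) of the bonds that change: C6-C4 0.00, 0.33, 0.95; O7-C11 0.95, 0.24, 0.00; C2-O7 1.04, 1.48, 1.79; C11-C10 1.02, 1.54, 1.97; C6-C2 1.39, 1.17, 0.96; C10-C4 1.97, 1.43, 1.03; C6-C3 1.41, 1.29, 1.02; C3-C9 1.39, 1.49, 1.70. C6 is the ring carbon next to the one that bears the ether oxygen, and C4 is the terminal alkene carbon of the allyl group in the reactant. The ring of six atoms at the transition state, a boat in the optimised structure, runs through both of these bonds. Within that ring, of the bonds that form or break, O7-C11, which breaks, has come furthest at the transition state, 75% of its change in bond order, and C6-C4, which forms, least, 35%. The bond C3-C9, which reaches toward the carbon bearing the hydroxyl group, lies outside that ring. The vibrational analysis of the allyl transfer shows that the transition state has a single imaginary frequency of 325i cm-1; of the stretching of the two forming and breaking bonds in that mode C6-C4 makes up the largest share, 58%. On the position of the ether oxygen and its methylene carbon, C11 and O7 are the two ends of O7-C11, the bond that has come furthest. For the migration of the allyl group from oxygen to the ring carbon the computed cost is a barrier in electronic energy above the reactant at its lowest located minimum at ωB97M-V/def2-TZVP//B3LYP-D3(BJ)/def2-SVP in the gas phase that comes to 44.1 kcal/mol.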